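The groups around the reacting atoms can be read off the drawn step `c1(c2c([nH]c(=O)c1C#N)sc([N+:6](=O)[O-:2])c2-c1ccccc1)[O-].[CH3:5][Br:7]>>c1ccc(-c2c([N+:6](=O)[O:2][CH3:5])sc3c2c(c(c(=O)[nH]3)C#N)[O-])cc1.[Br-:7]`. In the substrate O2 belongs to the nitro group on N6, and N6 stands on a thiophene carbon that lies between the ring sulfur and the carbon bearing the phenyl group. The thiophene is fused to a pyridone ring, where the carbon bearing the cyano group lies between the carbonyl carbon and the carbon that bears a second formally negative oxygen. C5 is the methyl carbon of the bromomethane, joined to three hydrogens and to Br7. O2-C5 forms, and C5-Br7 breaks to give bromide. As drawn, the step is a displacement of halide from an alkyl halide by an anion.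

The forecaster reasoned that O2 would be a very poor nucleophile. The forecaster thought that the charge sat mainly on the oxygen of the pyridone ring, and it judged that the nitro group would receive only limited help through the thiophene ring. The forecaster reasoned that methylation would give a high-energy unit, and it concluded that the step should be clearly uphill with a late transition state. The forecaster argued that this weak nucleophile would have to draw charge out of the ring system, and it judged that this would weigh on the barrier. The forecaster expected C5-Br7 to be well stretched at the saddle point, and it expected O2-C5 to remain long beside a finished bond.

The reactant has C5-Br7 measuring 1.95 Å at the reactant end. The saddle point shows 1.77 Å for O2-C5 and 2.63 Å for C5-Br7 at the transition state. The product has O2-C5 measuring 1.49 Å at the path's product end. The blind forecast of 1.92 Å for O2-C5 in the transition structure ended up 0.15 Å too long. The guess of 2.46 Å for C5-Br7 proved 0.17 Å too short. GFN2-xTB supplied the Wiberg bond orders and the charges. The two bonds that form and break as drawn carry an O2-C5 bond order of 0.57 at the saddle and a C5-Br7 bond order of 0.28. Within the nitro group the computation shows an N6-O2 bond order of 1.15. Which partner gives up charge? The substrate has given up charge at the transition state, and the bromomethane has taken up charge at the transition state.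

How high is the step? The origin of energies and geometries is OrbMol v2, a neural network potential. Gas-phase free energy (1 atm, 298 K, low modes treated after Grimme) is meant, measured from the complex of both partners, where nothing else is named. The calculation puts this step at a barrier of 35.9 kcal/mol. The blind guess of 29.0 kcal/mol for the barrier proved 6.9 kcal/mol too low. The barrier is that of one starting conformer. The potential was fitted to ωB97M-V with def2-TZVPD.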